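How high is the barrier when one end of this secondary amide swings around its central bond?

The case is this molecule: `C[n:8]1cc(C#N)n[c:6]1[NH:9][C:1](=[O:2])[c:5]1[cH:3]c(C(N)=S)cc[n:4]1`

No bond forms or breaks: this is a rotation about the bond from carbon to nitrogen of an N-aryl amide.

C1 bears O2 and bonds through C5 to a pyridine ring. N4 is the ring nitrogen beside C5, and C3 is the ring carbon on the other side, next to the carbon that carries a thioamide group. N9 bears H9 and bonds to C6 of an imidazole ring, where N8 carries a methyl group and a nitrile group sits on the ring carbon beside the unlabelled ring nitrogen. On C1-N9, then, the carbonyl group and the pyridine ring stand at one end, with H9 and the imidazole ring at the other.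

The origin of energies and geometries is the neural network potential OrbMol v2.

The drawing leaves several matters open. Which atom faces O2 at each end of the motion, C6 or H9? Does C1-N9 keep its length on the way? Does N9 stay in one plane with its neighbours, or does it fold at the top? Does H9 stay near N4? Do the imidazole and pyridine rings hold still while the amide turns?

C6 and H9 trade places: C6 is on the side of O2 at the outset, H9 at the finish. At the outset the torsion O2-C1-N9-H9 is about 170°, at the top 50°, at the finish about -5°. The torsion O2-C1-N9-C6 runs from about 10° at the outset to -66° at the top and to about -155° at the finish. At the top C6 and H9 straddle the carbonyl plane and lean toward O2.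

The readings at the centre of the amide come next. At the top C1-N9 comes to 1.45 Å; it is 1.36 Å at the outset and 1.38 Å at the finish. The total of the bond angles around N9 is 357° at the outset, about 325° at the top and 352° at the finish. H9···N4 measures 3.5 Å at the top, against 2.2 Å at the outset and 3.8 Å at the finish.

OrbMol v2 aims to copy ωB97M-V in def2-TZVPD.

The rings answer the last question. The group joined through C6-N9 turns as well: at the outset the twist about C6-N9 (zero when flat) is about 60°, at the top about 75°, at the finish about 65°. At the outset the tilt about C1-C5, counted from flat, is about 0°, at the top about 0°, at the finish about 25°.

The zero is the starting form, in gas-phase electronic energy.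

The rotation takes a climb of 21.6 kcal/mol to the saddle point.

The path started from one initial conformer.

The profile also holds a return barrier of 16.6 kcal/mol. Counted from the start, the final form is 5.0 kcal/mol higher.

Just one of the two ways over the top was computed.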